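Which groups sit on the reacting atoms of `C[C:9](=[O:2])[N:6](C)[SiH2:5]C(F)F`? Si5 carries two hydrogens and a difluoromethyl group, and its fourth bond goes to N6. N6 carries a methyl group and is joined to C9. C9 carries a methyl group of its own and a double bond to O2. The two fluorine atoms stand on the carbon joined to Si5, and that carbon is outside the set of reacting atoms. The molecule is an acetamide whose nitrogen bears both a methyl group and this silyl group.

Where does the silyl group end up? The product is `C/[C:9]([O:2][SiH2:5]C(F)F)=[N:6]\C`. Here Si5 is bonded to O2, and it still carries its two hydrogens and its difluoromethyl group. O2 is joined to C9 by a single bond, and C9 is joined to N6 by a double bond. The methyl groups remain on C9 and on N6. The product is a silyl imidate, with the silyl group on oxygen and a carbon-nitrogen double bond.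

As drawn, from left to right, this step is a 1,3-shift of a silyl group from nitrogen to oxygen.

Which bonds change on the way? Si5-O2 forms. Si5-N6 breaks. N6-C9 rises to a double bond. C9-O2 drops to a single bond. Of these four bonds, one forms, one breaks and two change their order. Along the chain, the atoms run Si5, N6, C9, O2 in the reactant and N6, C9, O2, Si5 in the product. C9 is bonded to both N6 and O2 in both structures, and Si5 is the atom that changes its partner.

What stays untouched? The methyl group on C9, the methyl group on N6, the two hydrogens on Si5 and the difluoromethyl group all keep their bonds. No bond to hydrogen or to fluorine forms or breaks. Reactant and product are isomers, and neither carries a formal charge on any atom as drawn.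

Counted from the minimum at the reactant end of the path, the energies are electronic, at B3LYP-D3(BJ)/def2-SVP in the gas phase; how far a bond has come is measured by the share made of its change in Wiberg bond order from end to end of the path. The barrier comes to 13.3 kcal/mol, the reaction energy to +7.8 kcal/mol. The saddle point has Si5-O2 at 1.93 Å (bond order 0.45) and Si5-N6 at 1.98 Å (bond order 0.48).

On the mean the two forming and breaking bonds have come 52% of their way at the saddle point; the 46 steps of its class computed alike show a median of 51%, eight of ten between 48% and 55%: this step lies inside that span. Up to a reaction energy of +9.2 kcal/mol, their median, these steps make up the less uphill half, with saddle points at a median of 49%; the other half at 53%: in this class the bonds have come less far at the saddle points of the less uphill steps; this step is of the less uphill half. Three classes computed alike, in the order of their median reaction energies, each with that median and with the median of how far the bonds have come at its saddle points: 273 steps of the kind a 1,3-dipolar cycloaddition of a nitrile imine to an alkene: -56.0 kcal/mol, 23%; 2,117 steps of the kind a Claisen-type [3,3]-sigmatropic rearrangement of an allyl vinyl or allyl aryl ether, sulfide or amine: -16.3 kcal/mol, 44%; this step's own class, 46 steps: +9.2 kcal/mol, 51%.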